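`C[S:3]Cc1ccc(C#N)cc1.C[C:9](=[O:2])[O:5][OH:8]`

Let us start with what is on the board. The sulfur S3 carries a methyl group and a benzyl group, and the ring of that benzyl group has a cyano group para to the methylene carbon. In the other molecule, O8 carries the hydrogen H8 and is bonded to O5. O5 is bonded to the carbonyl carbon C9, whose double bond goes to O2. We write the step out in full: `C[S:3]Cc1ccc(C#N)cc1.C[C:9](=[O:2])[O:5][OH:8]>>C[S@:3](Cc1ccc(C#N)cc1)=[O:8].C[C:9]([OH:2])=[O:5]`.

As drawn, from left to right, this step is an oxidation of a sulfide or thiophene at sulfur by a peracid. The barrier is computed for the neutral sulfide and the neutral peracid in the gas phase, so it gives no rate, and this step alone does not show how a sulfide compares with its sulfoxide.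

Reading the two sides against each other, we see two bonds form, S3-O8 and H8-O2, and two bonds break, O8-H8 and O8-O5.

The forecaster reasoned that the nucleophilicity of S3 should govern the barrier. It thought that a dialkyl sulfide would be a good nucleophile. It expected the cyano group to withdraw electron density from the ring and to relay that weakly through the methylene carbon to the sulfur. That should raise the barrier a little above that of a plain dialkyl sulfide. The forecaster reasoned that the step would trade a weak oxygen-oxygen single bond for a strong, polar sulfur-oxygen bond. It expected a strongly downhill step.

How high is the climb? Before any energy, we agree on terms: here the level is ωB97M-V/def2-TZVP//B3LYP-D3(BJ)/def2-SVP in the gas phase, energies are told in electronic energy and a barrier is measured from the separated molecules, save where something else is named. The calculation gives a 15.7 kcal/mol barrier in electronic energy above the separated molecules at ωB97M-V/def2-TZVP//B3LYP-D3(BJ)/def2-SVP in the gas phase. The blind forecast of 14.0 kcal/mol for the barrier in electronic energy above the separated molecules at ωB97M-V/def2-TZVP//B3LYP-D3(BJ)/def2-SVP in the gas phase lies 1.7 kcal/mol under the calculated value and counts as a hit.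

So far we count from the separated molecules. The minimum at the reactant end of the path, the complex of the two partners, is a starting point of its own. Counting from it, we have a 23.3 kcal/mol barrier in electronic energy above the complex of the two partners at ωB97M-V/def2-TZVP//B3LYP-D3(BJ)/def2-SVP in the gas phase. We can put the same question to the method that made the geometries. Counted from the complex of the two partners the barrier in electronic energy at B3LYP-D3(BJ)/def2-SVP in the gas phase is 11.1 kcal/mol higher than counted from the separated molecules. The depth of the complex is no sharp number here: in a double-zeta basis close partners borrow each other's basis functions, and that lowers both the complex and the transition state by a few kcal/mol against the separated molecules.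

Now we keep the structures and change only the method. Level after level on the same structures (the saddle point and the minima on both sides, from B3LYP-D3(BJ)/def2-SVP), the barrier in electronic energy above the separated molecules in the gas phase reads 3.5 kcal/mol at B3LYP-D3(BJ)/def2-SVP, 3.8 kcal/mol at B3LYP-D3(BJ)/6-31G(d), 18.3 kcal/mol at M06-2X/6-31G(d), 9.2 kcal/mol at PBE0-D3(BJ)/def2-TZVP and 15.7 kcal/mol at ωB97M-V/def2-TZVP. Taking the methods one at a time, with B3LYP-D3(BJ)/def2-SVP as the reference, B3LYP-D3(BJ)/6-31G(d)//B3LYP-D3(BJ)/def2-SVP moves the barrier, counted from the separated molecules, by no more than 0.3 kcal/mol, in electronic energy in the gas phase: the two values count as about the same. Next in the row, with B3LYP-D3(BJ)/def2-SVP as the reference, M06-2X/6-31G(d)//B3LYP-D3(BJ)/def2-SVP gives a barrier, counted from the separated molecules, that is 14.8 kcal/mol higher, in electronic energy in the gas phase. For the last of these shifts, with B3LYP-D3(BJ)/def2-SVP as the reference, PBE0-D3(BJ)/def2-TZVP//B3LYP-D3(BJ)/def2-SVP gives a barrier, counted from the separated molecules, that is 5.7 kcal/mol higher, in electronic energy in the gas phase.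

We swap the medium next, and acetonitrile comes up on the board with two models. At B3LYP-D3(BJ)/def2-SVP, in electronic energy, a conductor-like polarizable continuum model of acetonitrile in place of the gas phase lowers the barrier, counted from the separated molecules, by 2.7 kcal/mol. Then at B3LYP-D3(BJ)/def2-SVP, in electronic energy, the SMD (solvation model based on density) continuum model of acetonitrile in place of the gas phase moves the barrier, counted from the separated molecules, by 1.0 kcal/mol: the two values count as about the same. Toluene gets the same treatment. At B3LYP-D3(BJ)/def2-SVP, in electronic energy, a conductor-like polarizable continuum model of toluene in place of the gas phase lowers the barrier, counted from the separated molecules, by 1.3 kcal/mol. Then at B3LYP-D3(BJ)/def2-SVP, in electronic energy, the SMD (solvation model based on density) continuum model of toluene in place of the gas phase moves the barrier, counted from the separated molecules, by 0.4 kcal/mol: the two values count as about the same.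

Where does the step lead? The path closes with a -52.0 kcal/mol reaction energy in electronic energy between the minima at the two ends of the path at ωB97M-V/def2-TZVP//B3LYP-D3(BJ)/def2-SVP in the gas phase. We also note a -43.3 kcal/mol reaction energy in electronic energy between the minima at the two ends of the path at B3LYP-D3(BJ)/def2-SVP in the gas phase. Finally we write down a -44.3 kcal/mol reaction energy in electronic energy between the separate, relaxed molecules of the two sides at ωB97M-V/def2-TZVP//B3LYP-D3(BJ)/def2-SVP in the gas phase. On that last quantity, the blind forecast of -57.0 kcal/mol for the reaction energy in electronic energy between the separate, relaxed molecules of the two sides at ωB97M-V/def2-TZVP//B3LYP-D3(BJ)/def2-SVP in the gas phase lies 12.7 kcal/mol under the calculated value.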